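At the saddle point of `C/[CH:9]=[CH:4]/N.N[CH:3]=[O:5]>>C[C@H:9]1[O:5][C@@H:3](N)[C@@H:4]1N`, the reacting atoms C3, C4, C9 and O5 form a ring of four atoms: which bonds change in that ring, and what does the step build?

What changes in this step is this: a carbon-carbon bond forms, a carbon-oxygen bond forms, a carbon-carbon double bond becomes a single bond and a carbon-oxygen double bond becomes a single bond; the class of this step holds steps that start from two molecules, taken from a public data set and computed anew, that share one pattern of such changes with it. The sorting looks at the changing bonds and at which of them share an atom, at nothing beyond in the molecules; the members hold up to 10 non-hydrogen atoms.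

The first molecule, `C/[CH:9]=[CH:4]/N`, is an enamine. Its double bond joins C4 and C9, and the amino group on C4 and the methyl group on C9 are drawn trans across it; each of these two carbons also bears one hydrogen. The second molecule, `N[CH:3]=[O:5]`, is formamide: C3 bears an amino group and one hydrogen and is double-bonded to O5, which bears nothing further. The new bond C4-C3 joins the amino-bearing carbon of the enamine to the carbonyl carbon of formamide. The new bond C9-O5 joins the methyl-bearing carbon to the carbonyl oxygen. C4-C9 drops to a single bond, and C3-O5 drops to a single bond. New in the product, `C[C@H:9]1[O:5][C@@H:3](N)[C@@H:4]1N`, is a four-membered ring of three carbons and one oxygen: O5 now bears C3 and C9 as an ether oxygen, and C3, C4 and C9 are each drawn as stereocentres.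

Both barriers count from the separated molecules, at B3LYP-D3(BJ)/def2-SVP in the gas phase, with geometries and harmonic frequencies of that level; in this class two molecules meet at the saddle point. To the electronic barrier is added the change in zero-point energy, the energy that a molecule's vibrations keep even at absolute zero. With zero-point energy the barrier of this step reads 62.4 kcal/mol, in electronic energy 61.7 kcal/mol: they differ by the correction, +0.7 kcal/mol. 181 steps of the class are counted: their median correction is +1.0 kcal/mol, and four of five run from +0.1 kcal/mol to +2.0 kcal/mol; this step's correction lies inside that range. With only the electronic barrier of a further step in hand: add 1.0 kcal/mol, keep 1.0 kcal/mol as margin; at least four of five counted steps lay inside. This step's own sum, 62.7 kcal/mol, misses the computed 62.4 kcal/mol by 0.3 kcal/mol: inside the margin.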